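What could the forecaster see? It could see the drawn structures and the bonds marked to change, and it could see no number of any calculation. The reaction as drawn is `C[S:3](C)=O.C[C@@:7]1(C(F)(F)F)[O:9][O:2]1>>C[S:3](C)(=O)=[O:9].C[C:7](C(F)(F)F)=[O:2]`. As drawn, from left to right, this step is an oxidation of a sulfoxide to a sulfone by a dioxirane. Partner A is `C[S:3](C)=O`, which bears S3, and partner B is `C[C:7]1(C(F)(F)F)[O:9][O:2]1`, which bears O2, C7 and O9. Partner B carries a three-membered ring of C7, O9 and O2, and C7 also bears a methyl group and the trifluoromethyl group. S3 bears two methyl groups and one oxygen. S3-O9 forms, O9-O2 breaks and O9-C7 breaks, so O9 passes from the ring to sulfur. O2-C7 rises to a double bond in the ketone.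

What can be foreseen from that much? The forecaster reasoned that the trifluoromethyl group would make O9 more electrophilic and would weaken the peroxide, and that this would lower the barrier. It argued that the sulfur of partner A should be a weaker nucleophile than a sulfide because it already bears an oxygen, and that this should raise the barrier. The forecaster judged that the two effects would balance in one barrier above the complex of the partners. It reasoned that the new strong carbonyl and sulfur-oxygen bonds would make the step very exothermic. It concluded that the transition state should come early. It expected O9-O2 to be moderately stretched at that point, and it expected S3-O9 to be still long.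

What has to be known now? Three things: the height of the climb, the two lengths, and how far the bonds have come. Here the level is ωB97M-V/def2-TZVP//B3LYP-D3(BJ)/def2-SVP in the gas phase, energies are told in free energy (harmonic, 1 atm) and a barrier is measured from the complex of the two partners, save where something else is named. How much energy is at stake across the whole step? The balance is a reaction energy that comes to -76.7 kcal/mol in free energy (harmonic, 1 atm) between the minima at the two ends of the path at ωB97M-V/def2-TZVP//B3LYP-D3(BJ)/def2-SVP in the gas phase. How much does the height of the climb depend on the method? One set of structures, the saddle point and the minima on both sides as optimised at B3LYP-D3(BJ)/def2-SVP, gives a barrier in free energy (harmonic, 1 atm) above the complex of the two partners in the gas phase of 6.2 kcal/mol at B3LYP-D3(BJ)/def2-SVP, 6.7 kcal/mol at B3LYP/6-31G(d), 18.1 kcal/mol at M06-2X/6-31G(d), 14.4 kcal/mol at ωB97X-D/def2-SVP and 15.3 kcal/mol at ωB97M-V/def2-TZVP. The blind forecast of 12.0 kcal/mol for the barrier in free energy (harmonic, 1 atm) above the complex of the two partners at ωB97M-V/def2-TZVP//B3LYP-D3(BJ)/def2-SVP in the gas phase lies 3.3 kcal/mol under the calculated value.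

Which partner pays for reaching the saddle point? The electronic distortion energy of partner A at B3LYP-D3(BJ)/def2-SVP in the gas phase, 1.7 kcal/mol, is smaller than that of partner B, 15.4 kcal/mol. Set against that stands an electronic interaction energy of -22.0 kcal/mol between the two distorted partners at the transition state at B3LYP-D3(BJ)/def2-SVP in the gas phase. What kind of point is this saddle? The structure has a single imaginary frequency of 197i cm-1, and the path has a single stage.

Now the two lengths, one at a time. In the sulfone, sulfur and oxygen reach S3-O9 at 1.47 Å at the product end of the path, and the saddle point has S3-O9 at 2.25 Å at the transition state. The forecast of 2.10 Å for S3-O9 is 0.15 Å shorter than the calculated value and counts as a hit. The peroxide link comes next: the structure runs from O9-O2 at 1.50 Å at the reactant end of the path to O9-O2 at 1.78 Å at the transition state. The forecast of 1.85 Å for O9-O2 is 0.07 Å longer than the calculated value and counts as a hit.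

What has to be known beyond lengths is how much bonding each bond has kept, and which way electrons have moved. By bond order is meant the Wiberg bond order in the IAO basis, by charge the IAO charge, at B3LYP-D3(BJ)/def2-SVP. Which orbital pair lies closer? The gap from the HOMO of partner B to the LUMO of partner A at B3LYP-D3(BJ)/def2-SVP, 9.3 eV, is larger than the gap from the HOMO of partner A to the LUMO of partner B at B3LYP-D3(BJ)/def2-SVP, 4.7 eV. How much charge has crossed at the saddle point? Partner A has given up 0.37 e of charge at the transition state. And how far has each bond come? S3-O9 has made 21% of its change in bond order at the transition state, and O9-O2 has made 39% of its change in bond order. O9-C7 has made 2% of its change in bond order, and the three forming and breaking bonds have made 21% of their change in bond order on average. At the transition state, S3-O9 is less advanced than O9-O2. The blind forecast that the transition state would be early holds: this is an early transition state.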